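Read from the structures as drawn, the step `CC(=O)/[CH:8]=[CH:6]/[O:3][CH2:4]/[CH:1]=[CH:7]\C>>CC(=O)[C@H:8]([C@@H:7](C)[CH:1]=[CH2:4])[CH:6]=[O:3]` starts from an open chain of six atoms, with an acetyl group on C8 at one end and a methyl group on C7 at the other. C8 is doubly bonded to C6, and C6 bears O3. O3 is joined to the methylene carbon C4, C4 is bonded to C1, and C1 is doubly bonded to C7. C8, C6, C1 and C7 each carry one hydrogen. The acetyl group and O3 stand trans across C8-C6, and C4 and the methyl group stand cis across C1-C7. The reactant holds no ring. On the product side O3 is the oxygen of a formyl group on C8, with C6 as its carbon. C8 carries that formyl group, the acetyl group and C7, and C7 carries the methyl group and a vinyl group made up of C1 and C4. C8 and C7 are both stereocentres as drawn. Setting the two sides against each other, C8-C7 forms and O3-C4 breaks. C6-O3 rises to a double bond, C4-C1 rises to a double bond, C8-C6 drops to a single bond and C1-C7 drops to a single bond. The acetyl group and the methyl group take part in none of these changes. At the saddle point the reacting atoms, C8, C6, O3, C4, C1 and C7, form a ring of six atoms in a boat shape. The drawing settles which bonds change; how high the passage between the two structures lies is left to the calculation.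

Energies are electronic, at B3LYP-D3(BJ)/def2-SVP; the barrier is counted from the minimum at the reactant end of the path; each number in a solvent rests on single points at the gas-phase geometries and is set against the gas phase; 0.5 kcal/mol or less counts as about the same. The calculation gives this step a barrier of 30.2 kcal/mol in the gas phase. The ring at this saddle point holds O3 and five carbons. Acetonitrile lowers the barrier by 1.1 kcal/mol in the conductor-like model and lowers it by 0.3 kcal/mol in SMD: the second counts as about the same as in the gas phase. The acetyl group on C8 stands outside that ring. Toluene lowers the barrier by 0.6 kcal/mol in the conductor-like model and raises it by 0.1 kcal/mol in SMD: the second counts as about the same as in the gas phase. The methyl group on C7 stands outside it as well. Acetonitrile and toluene leave the barrier about where the other does, 0.5 kcal/mol apart, both in the conductor-like model. The charges are IAO charges. The labelled atoms are the six of the chain as drawn, C8, C6, O3, C4, C1 and C7, and at them C8-C7 forms, O3-C4 breaks, C6-O3 and C4-C1 rise to double bonds, and C8-C6 and C1-C7 drop to single bonds. At the transition state the labelled atoms bear 0.14 e more charge, signs aside, than at the reactant end of the path. Take 100 steps computed alike whose labelled atoms bear over 0.10 e more charge, signs aside, at the transition state: acetonitrile in the conductor-like model lowers the barrier in 64 of them, leaves it about the same in 20 and raises it in 16; this step is among the 64 with the lower barrier; in SMD acetonitrile leaves this step's barrier about the same.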